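In `[CH:7]#[N+:8][S-:6].C[CH:9]=[O:4]>>C[C@@H:9]1[S:6][N:8]=[CH:7][O:4]1` the bonds to be made are C7-O4 and S6-C9, and the bonds to be cut back are C7-N8 and O4-C9. As drawn, from left to right, this step is a 1,3-dipolar cycloaddition of a nitrile sulfide to a carbonyl group.

One partner is `[CH:7]#[N+:8][S-:6]`, a three-atom chain with carbon C7 at one end, nitrogen N8 in the middle and sulfur S6 at the other end. C7 carries one hydrogen and a triple bond to N8. N8 has a formal plus charge and S6 a formal minus charge, and S6 is attached to N8 alone. The other partner is `C[CH:9]=[O:4]`, acetaldehyde. Its carbonyl carbon C9 bears a methyl group and a hydrogen, and its oxygen O4 is attached to C9 alone.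

Keep track of which end goes where, because the drawing settles it: the carbon end of the chain takes the carbonyl oxygen, and the sulfur end takes the carbonyl carbon. So C7-O4 forms and S6-C9 forms. C7-N8 starts as a triple bond and ends as a double bond, and O4-C9 drops to a single bond.

What is new in `C[C@H:9]1[O:4][CH:7]=[N:8][S:6]1` is a five-membered ring made of C9, S6, N8, C7 and O4, with the formal charges gone. C7 now bears its hydrogen, O4 and a double bond to N8. C9 now bears four different groups: methyl, hydrogen, O4 and S6. That makes C9 a stereocentre, and the product is drawn as one of its two mirror forms.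

Counted from the separated molecules: electronic energies, gas phase, geometries from B3LYP-D3(BJ)/def2-SVP throughout. This step's barrier reads 9.0 kcal/mol at B3LYP/def2-SVP and 3.8 kcal/mol at B3LYP-D3(BJ)/def2-SVP, a move by -5.2 kcal/mol. Eight of ten of the 42 steps of its class computed alike show a move between -8.9 kcal/mol and -5.9 kcal/mol, with a median of -7.5 kcal/mol: this step lies over the upper end of that span. A next step of this class computed alike: its barrier at B3LYP/def2-SVP plus the class's median, give or take 1.6 kcal/mol, is what to expect at B3LYP-D3(BJ)/def2-SVP: it held in eight of ten or more of these steps. This step's own sum, 1.5 kcal/mol, misses its barrier at B3LYP-D3(BJ)/def2-SVP by 2.3 kcal/mol: more than the allowance; taken as it is, the barrier at B3LYP/def2-SVP misses that at B3LYP-D3(BJ)/def2-SVP by 5.2 kcal/mol; this step is one of the 42 steps counted.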